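The fluoro member: `C/[N:7]=[C:6](\C)[O:4][c:5]1cccc(F)c1>>C[N:7]([C:6](C)=[O:4])[c:5]1cccc(F)c1`. The methoxycarbonyl member: `COC(=O)c1ccc[c:5]([O:4]/[C:6](C)=[N:7]/C)c1>>COC(=O)c1ccc[c:5]([N:7](C)[C:6](C)=[O:4])c1`. Each of the two reactions drawn here, read from left to right, is a Chapman rearrangement.

Both reactions share one reacting core. In each starting molecule a benzene ring is bonded through its carbon C5 to the oxygen O4. O4 is bonded to C6, which bears a methyl group and a double bond to N7, and N7 bears a methyl group of its own. Each reactant is an aryl imidate, with the ring on oxygen and no ring on nitrogen. The same change is drawn in both reactions: the new bond C5-N7 forms and the bond C5-O4 breaks. In the same step C6-N7 drops to a single bond and O4-C6 rises to a double bond.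

The one difference lies on the ring: a fluorine atom in the fluoro member, and in the methoxycarbonyl member a methyl ester group, bonded to the ring through its carbonyl carbon. In both molecules this group stands meta to C5, with one ring carbon between C5 and the ring carbon that bears it. It therefore sits on no reacting atom and next to none, and it keeps its ring position from reactant to product. The products are tertiary amides: N7 bears its methyl group, the acetyl unit made up of C6 and O4, and the substituted ring through C5.

Each structure is the one optimised in the gas phase, and the solvent model is laid on it by a single point; two barriers that lie 1.0 kcal/mol or less apart count as too close to call; electronic energy and the level B3LYP-D3(BJ)/def2-SVP hold for every barrier here; the two barriers have one kind of zero: the reactant at its lowest located minimum. The fluoro member's barrier stands at 39.7 kcal/mol and the methoxycarbonyl member's at 40.0 kcal/mol in the gas phase, a gap of 0.3 kcal/mol: too close to call. In a conductor-like polarizable continuum model of acetonitrile the barrier is 36.0 kcal/mol for the fluoro member and 37.2 kcal/mol for the methoxycarbonyl member, a gap of 1.2 kcal/mol with the fluoro member as the lower. From the gas phase to the conductor-like model of acetonitrile the fluoro member's barrier moves by -3.7 kcal/mol and the methoxycarbonyl member's by -2.8 kcal/mol; taken as the methoxycarbonyl member's barrier less the fluoro member's, the gap is +0.3 kcal/mol in the gas phase and +1.2 kcal/mol in the conductor-like model of acetonitrile, a move of 0.9 kcal/mol. With 178 pairs of 132 reactions of this class counted, a gap moves by 0.7 kcal/mol in the median where a barrier moves by 2.1 kcal/mol (sizes alone), and by 1.6 kcal/mol or less in eight pairs of ten; where the gap is called in the gas phase, in 99 pairs, the order holds in the conductor-like model of acetonitrile in 77, turns in none and is too close to call in 22; this pair is among those counted. If a further pair of this class is in question, the gap in the gas phase carries over to the conductor-like model of acetonitrile as it is, within 1.6 kcal/mol in eight cases of ten; against a gap's 0.7 kcal/mol, a barrier's own median move is 2.1 kcal/mol: twice as much or more; what is counted is how the change of medium carries through a pair, not the error of the continuum model. Worked on this pair: a move of 0.9 kcal/mol, within the 1.6 kcal/mol that eight of ten keep; in the gas phase the two are too close to call; in the conductor-like model of acetonitrile the fluoro member has the lower barrier.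

How often such an estimate holds was counted on some computed cases of the class; for further cases it may hold less often.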